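Bonds to make and break, reading `COc1cccc([C:3](=[O:10])[CH:8]=[C:4]=[O:9])c1.C[C:2]#[CH:1]>>COc1cccc(-[c:3]2[o:10][c:2](C)[cH:1][c:4](=[O:9])[cH:8]2)c1`: O10-C2 and C4-C1 are the two that form, and no bond breaks outright, every other change being one of bond order. The step drawn here, read from left to right, is a [4+2] cycloaddition of an alpha-oxoketene with an alkyne to a 4H-pyran-4-one.

Partners, then. The left one, `COc1cccc([C:3](=[O:10])[CH:8]=[C:4]=[O:9])c1`, carries a chain of three carbons and two oxygens on an aryl ring. C3 is a ketone carbon, double-bonded to O10 and single-bonded to C8 and to the ring. C8 bears one hydrogen and is double-bonded to C4. C4 is the ketene carbon, double-bonded to both C8 and O9. The aryl group is a phenyl ring with a methoxy group meta to the attachment at C3, and none of its bonds is among those that change. The right partner, `C[C:2]#[CH:1]`, is propyne: C1 is the terminal carbon and bears one hydrogen, C2 bears the methyl group, and a triple bond joins them.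

O10-C2 links the ketone oxygen to the methyl-bearing alkyne carbon. C4-C1 links the ketene carbon to the hydrogen-bearing alkyne carbon. Within the chain, O10-C3 drops to a single bond, C3-C8 rises to a double bond, and C8-C4 drops to a single bond. C2-C1 is a triple bond in propyne and a double bond in the product.

The product, `COc1cccc(-[c:3]2[o:10][c:2](C)[cH:1][c:4](=[O:9])[cH:8]2)c1`, has a new six-membered ring of O10, C2, C1, C4, C8 and C3, with O10 as its one ring oxygen. C3 now bears the aryl group, C2 the methyl group, and C4 the carbonyl oxygen O9, while C1 and C8 each bear one hydrogen.

On geometries from B3LYP-D3(BJ)/def2-SVP throughout: electronic energies in the gas phase, with barriers from the separated molecules. The barrier of this step: 12.6 kcal/mol at B3LYP-D3(BJ)/def2-SVP; 20.4 kcal/mol at ωB97M-V/def2-TZVP; the move, +7.8 kcal/mol. Over 127 steps of the class, computed alike, that change has a median of +7.4 kcal/mol; its middle eight tenths run from +6.1 kcal/mol to +8.2 kcal/mol: this step lies inside that span. What to allow for on a next step of this class computed alike: 1.3 kcal/mol around the barrier at B3LYP-D3(BJ)/def2-SVP with the class's median added, as in eight of ten or more of these steps. This step's own sum, 20.0 kcal/mol, misses its barrier at ωB97M-V/def2-TZVP by 0.4 kcal/mol: within the allowance; taken as it is, the barrier at B3LYP-D3(BJ)/def2-SVP misses that at ωB97M-V/def2-TZVP by 7.8 kcal/mol; this step is one of the 127 steps counted.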